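Question: what is the barrier of the step `C[C:8](=O)[CH2:4]/[C:5](O)=[C:2](\C)N>>C[C:8](=O)[C@@:2](C)(N)[C:5](O)=[CH2:4]`, and how far does the number differ from level to level?

The ring of reacting atoms at the saddle point has four members: C8, C4, C5 and C2. In the reactant, C8 is the carbonyl carbon of an acetyl group and stands on C4, a methylene carbon. C4 is joined to C5, which bears a hydroxyl group and is double-bonded to C2, and C2 bears a methyl group and an amino group. In the product the acetyl group stands on C2, and C4 is a methylene end double-bonded to C5. So C8-C2 forms and C4-C8 breaks; C4-C5 rises to a double bond and C5-C2 drops to a single bond.

The saddle point and the minima on both sides were optimised at B3LYP-D3(BJ)/def2-SVP in the gas phase, and every other level here is a single point on those geometries. Three questions stand open. How high is the barrier at the level of the geometry? What do the other levels give for the barrier and the reaction energy? How large is each shift against the level of the geometry?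

Unless something else is named, an energy here is an electronic energy at B3LYP-D3(BJ)/def2-SVP in the gas phase, and a barrier is counted from the minimum at the reactant end of the path. The calculation gives a barrier of 52.4 kcal/mol in electronic energy above the minimum at the reactant end of the path at B3LYP-D3(BJ)/def2-SVP in the gas phase. The step ends with a 4.1 kcal/mol reaction energy in electronic energy between the minima at the two ends of the path at B3LYP-D3(BJ)/def2-SVP in the gas phase.

Next comes B3LYP/def2-SVP, which keeps the basis set and leaves out the dispersion term. This single point gives a barrier of 54.6 kcal/mol in electronic energy above the minimum at the reactant end of the path at B3LYP/def2-SVP//B3LYP-D3(BJ)/def2-SVP in the gas phase. For the two ends of the step it gives a 6.0 kcal/mol reaction energy in electronic energy between the minima at the two ends of the path at B3LYP/def2-SVP//B3LYP-D3(BJ)/def2-SVP in the gas phase. What does the dispersion term contribute to the barrier? At B3LYP-D3(BJ)/def2-SVP, in electronic energy, the D3(BJ) dispersion term lowers the barrier, counted from the minimum at the reactant end of the path, by 2.2 kcal/mol.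

The remaining level, ωB97M-V/def2-TZVP, has another functional and another basis set. Its single point gives a barrier of 56.5 kcal/mol in electronic energy above the minimum at the reactant end of the path at ωB97M-V/def2-TZVP//B3LYP-D3(BJ)/def2-SVP in the gas phase. For the two ends of the step it gives a 3.8 kcal/mol reaction energy in electronic energy between the minima at the two ends of the path at ωB97M-V/def2-TZVP//B3LYP-D3(BJ)/def2-SVP in the gas phase. And the shift against the level of the geometry? In electronic energy in the gas phase, the change from B3LYP-D3(BJ)/def2-SVP to ωB97M-V/def2-TZVP//B3LYP-D3(BJ)/def2-SVP raises the barrier, counted from the minimum at the reactant end of the path, by 4.1 kcal/mol.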